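`C/[CH:8]=[CH:9]/CCC/[CH:6]=[C:2](\C(F)(F)F)[CH:5]=[CH2:1]`

C1-C8 and C6-C9: are these the bonds to make in `C/[CH:8]=[CH:9]/CCC/[CH:6]=[C:2](\C(F)(F)F)[CH:5]=[CH2:1]>>C[C@@H:8]1[CH2:1][CH:5]=[C:2](C(F)(F)F)[C@H:6]2CCC[C@H:9]21`, and what has to be broken?

As drawn, from left to right, this step is an intramolecular Diels-Alder reaction.

Both bonds are new on the product side: C1-C8 forms and C6-C9 forms. No bond between two atoms is lost outright. C1-C5, C2-C6 and C8-C9, each double in the reactant, each drops to a single bond, and C5-C2 rises to a double bond.

What is the reactant? It is an open chain of carbons with a conjugated diene, running C1, C5, C2, C6, at one end and a lone double bond, C8-C9, towards the other. Three methylene groups link C6 to C9.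

What sits at the reacting atoms? C1 is a methylene end. C5 and C6 each carry one hydrogen, and C2 carries the trifluoromethyl group. C9 carries one hydrogen, and C8 carries one hydrogen and a methyl group.

What is the product? It holds two rings, one of six carbons and one of five, that share one bond. The shared bond is C6-C9. C1 is now a methylene group between C8 and C5, and C5-C2 is the sole double bond.

By reaction energy is meant the difference between the reactant and the product, each at its lowest located minimum; electronic energies in the gas phase are used throughout; only the level of the energy changes: the geometries are those of B3LYP-D3(BJ)/def2-SVP.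

From M06-2X/def2-TZVP to ωB97M-V/def2-TZVP this step's reaction energy goes from -40.5 kcal/mol to -43.1 kcal/mol; the shift is -2.6 kcal/mol.

In this class, with 360 steps counted, the same change of level shifts the reaction energy by -3.2 kcal/mol in the median, by -4.0 kcal/mol to -2.5 kcal/mol in eight of ten; this step, one of those counted, lies inside that span.

For a further step in this class, take 3.2 kcal/mol off its reaction energy at M06-2X/def2-TZVP to estimate the one at ωB97M-V/def2-TZVP, give or take 0.8 kcal/mol (how far the span above reaches from its median); it is the shift's spread that the margin measures: how near either level comes to the true value is another matter.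

Applied to this step, the rule turns -40.5 kcal/mol into -43.7 kcal/mol (less 3.2 kcal/mol); at ωB97M-V/def2-TZVP the calculation gives -43.1 kcal/mol, 0.6 kcal/mol away, inside the margin.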